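`[CH2:1]=[S+:4][O-:2].C[C:6](C)=[CH:9]c1cccnc1>>C[C:6]1(C)[CH2:1][S:4][O:2][C@@H:9]1c1cccnc1`

`[CH2:1]=[S+:4][O-:2].C[C:6](C)=[CH:9]C=O>>C[C:6]1(C)[CH2:1][S:4][O:2][C@@H:9]1C=O`

As drawn, from left to right, either reaction is a 1,3-dipolar cycloaddition of a sulfine (a thiocarbonyl oxide) to an alkene.

The single change sits on C9: the 3-pyridyl member carries a 3-pyridyl group there, the formyl member a formyl group. The 3-pyridyl group is a six-membered ring with one nitrogen, joined to C9 through the ring carbon at position three. The formyl group is an aldehyde carbon with its own oxygen and hydrogen, joined directly to C9. Everything else is shared. The sulfine is the same molecule in both members: the methylene carbon C1 is double-bonded to S4, with S4 drawn positive and O2 drawn negative. In the alkene, C6 bears two methyl groups and is double-bonded to C9, which bears one hydrogen and the varied group. In both members two bonds form, C1-C6 and O2-C9, and no bond is drawn as breaking. C1-S4 drops to a single bond, and C6-C9 drops to a single bond. The varied group stands directly on C9, an atom that takes up one of the new bonds. Each product is an uncharged five-membered ring running C6, C1, S4, O2, C9, with the two methyl groups on C6 and the varied group on C9, a stereocentre as drawn.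

The numbers compared are electronic energies at B3LYP-D3(BJ)/def2-SVP; which barrier is the lower is said only for gaps over 1.0 kcal/mol; for either member a barrier is the height above the separated molecules; each structure is the one optimised in the gas phase, and the solvent model is laid on it by a single point. The barriers in the gas phase are 10.8 kcal/mol for the 3-pyridyl member and 9.6 kcal/mol for the formyl member; between the two lies a gap of 1.2 kcal/mol, the formyl member being the lower. In a conductor-like polarizable continuum model of toluene the barrier is 11.3 kcal/mol for the 3-pyridyl member and 10.9 kcal/mol for the formyl member, a gap of 0.4 kcal/mol: too close to call. With the change of medium the 3-pyridyl member's barrier moves by +0.5 kcal/mol and the formyl member's by +1.3 kcal/mol; the gap, the formyl member's barrier less the 3-pyridyl member's, goes from -1.2 kcal/mol to -0.4 kcal/mol: a move of 0.8 kcal/mol. Across 436 counted pairs of 356 reactions in this class, the median size of a barrier's move is 1.2 kcal/mol, that of a gap's move 0.3 kcal/mol; 0.6 kcal/mol or less holds for eight of ten gaps; 297 of the pairs have a gap that is called in the gas phase: in the conductor-like model of toluene the order is kept in 272 of these, turned round in none and too close to call in 25; this pair is one of those counted. For a further pair of this class, the estimate of the gap in the conductor-like model of toluene is the gap in the gas phase, to within 0.6 kcal/mol in eight cases of ten; a single barrier is another matter: its median move, 1.2 kcal/mol, is at least twice the gap's, 0.3 kcal/mol; none of these numbers says how accurate the continuum model is. With 0.8 kcal/mol, the move of this pair's gap lies beyond the 0.6 kcal/mol that eight of ten keep; the order of the two is called in the gas phase and too close to call in the conductor-like model of toluene.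

How often such an estimate holds was counted on some computed cases of the class; for further cases it may hold less often.

A basis as small as def2-SVP describes oxidised sulfur poorly. The gas-phase barriers are better taken from ωB97M-V/def2-TZVP, which on the same geometries gives 23.0 kcal/mol for the 3-pyridyl member and 21.2 kcal/mol for the formyl member.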